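`c1cc(-c2ccoc2)[n:2][c:8]([N:7]=[N+:3]=[N-:4])c1>>c1cc(-c2ccoc2)[n:2]2[n:4][n:3][n:7][c:8]2c1`

`Brc1ccc[c:8]([N:7]=[N+:3]=[N-:4])[n:2]1>>Brc1ccc[c:8]2[n:7][n:3][n:4][n:2]12`

One class holds both reactions shown: taken from left to right as drawn, either one is an azide-tetrazole ring closure.

I start with what the two have in common. On the left-hand side of each reaction stands a pyridine ring with an azide chain on C8, the ring carbon bonded to ring nitrogen N2. The chain runs N7, N3, N4, with N7 on C8 and N4 at the free end. The right-hand side of each is a fused pair of rings: the six-membered ring shares atoms C8 and N2 with a five-membered ring made of C8, N7, N3, N4 and N2. The right-hand side has one bond that the left-hand side lacks, N2-N4. No bond is drawn as gone. C8-N7 gains double-bond character, and the plus and minus formal charges of the azide chain are gone on the right-hand side.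

The one group that changes is the substituent on the pyridine ring: the 3-furyl member carries the 3-furyl group, the bromo member a bromine atom. On the left-hand side it stands on the ring carbon on the other side of N2 from C8, next to an atom that takes a new bond. On the right-hand side it stands on that same carbon, next to N2, which now belongs to both rings.

The reaction energies compared are electronic ones, from the single level B3LYP-D3(BJ)/def2-SVP; in the solvent model no structure is relaxed again: reactants and products stand as optimised in the gas phase; a reaction energy is, for both members, the difference between the reactant and the product, each at its lowest located minimum, left-hand side subtracted from right-hand side; which member has the lower, that is the more negative, reaction energy is said only for differences above 1.0 kcal/mol.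

The 3-furyl member has a reaction energy of 0.0 kcal/mol in the gas phase, the bromo member one of 6.3 kcal/mol; the difference comes to 6.3 kcal/mol, and the lower value belongs to the 3-furyl member.

The reaction energies in a conductor-like polarizable continuum model of acetonitrile are -4.6 kcal/mol (the 3-furyl member) and 1.2 kcal/mol (the bromo member): the 3-furyl member is lower in reaction energy by 5.8 kcal/mol.

The difference, the bromo member's reaction energy less the 3-furyl member's, is what a formal exchange would cost or give: the bromo member's reaction forwards together with the 3-furyl member's backwards.

The 3-furyl member's reaction energy shifts by -4.6 kcal/mol between the gas phase and the conductor-like model of acetonitrile; the bromo member's shifts by -5.1 kcal/mol; the difference was +6.3 kcal/mol and becomes +5.8 kcal/mol: a change of 0.5 kcal/mol.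

In this class, where 217 pairs of 176 reactions are counted, a pair's difference changes by a median of 0.4 kcal/mol, against 5.8 kcal/mol for a reaction energy alone, both as sizes; in eight pairs out of ten the change is 0.7 kcal/mol or less; ranking is possible in the gas phase for 57 pairs: in the conductor-like model of acetonitrile the ranking comes out the same in 43, opposite in none, too close to call in 14; that count includes this pair.

For one more pair from the class, take the difference as it stands in the gas phase and use that value in the conductor-like model of acetonitrile: eight pairs out of ten stay within 0.7 kcal/mol; the lower member stays the lower in 43 of 57 pairs that can be ranked; for a single reaction energy the median shift is 5.8 kcal/mol, two times the difference's 0.4 kcal/mol or more; agreement between the two settings is counted; the accuracy of the continuum model is a separate matter.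

For this pair the rule is off by 0.5 kcal/mol, a miss within the 0.7 kcal/mol that covers eight pairs in ten; and the 3-furyl member keeps the lower reaction energy from the gas phase to the conductor-like model of acetonitrile.

How often such an estimate holds was counted on some computed cases of the class; for further cases it may hold less often.

The gas-phase reaction energies are better taken from ωB97M-V/def2-TZVP, which on the same geometries gives -4.7 kcal/mol for the 3-furyl member and +0.7 kcal/mol for the bromo member. In acetonitrile that makes -4.4 kcal/mol for the bromo member, which is downhill, not uphill.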